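Bonds to sort out in `O[CH:9]=[O:1].C=[CH:8][NH:2]N>>C=[CH:8][O:1][C@@H:9](O)[NH:2]N`: N2-C9 and C8-O1 form, N2-C8 breaks, and C9-O1 drops to a single bond. Steps of two public data sets, computed anew, with the same pattern of forming, breaking and order-changing bonds between the same elements make up its class.

Two molecules go in. One is formic acid, `O[CH:9]=[O:1]`: C9 carries one hydrogen, a hydroxyl group and the doubly bonded O1. The other is a vinyl hydrazine, `C=[CH:8][NH:2]N`: N2 is bonded to the vinyl carbon C8 and to a terminal amino group, and it carries one hydrogen of its own. C8 carries one hydrogen and is doubly bonded to a methylene end. Both molecules are neutral as drawn, and the drawn product has no formal charge either.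

The reacting atoms are O1 and C9 from the acid, N2 and C8 from the hydrazine. At the saddle point they form a ring of four atoms.

The rest stays out of the bond changes. The hydroxyl group on C9, the terminal amino group on N2 and the carbon-carbon double bond of the vinyl group appear on both sides of the arrow, and C8, C9 and N2 each carry one hydrogen on both sides, so no hydrogen changes its place.

Two molecules become one, `C=[CH:8][O:1][C@@H:9](O)[NH:2]N`. What is new in it: the vinyl group now stands on O1, which links it to C9, and N2 now carries C9 in place of the vinyl group. C9 bears four different groups, namely hydrogen, hydroxyl, O1 and N2, and it is drawn as one configuration.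

Geometries from B3LYP-D3(BJ)/def2-SVP; on them electronic energies in the gas phase, barriers from the separated molecules. This step's barrier is 66.1 kcal/mol at B3LYP/def2-SVP and 62.1 kcal/mol at B3LYP-D3(BJ)/def2-SVP: it moves by -4.0 kcal/mol. Of its class 121 steps are computed alike: for them that move has a median of -5.4 kcal/mol, and eight of ten lie between -7.3 kcal/mol and -4.1 kcal/mol: this step lies over the upper end of that span. In eight of ten or more of these steps the class's median, added to the barrier at B3LYP/def2-SVP, gave the barrier at B3LYP-D3(BJ)/def2-SVP to within 1.9 kcal/mol: on a next step of the class computed alike allow for that much. For this step too the sum came within the allowance: 60.7 kcal/mol, 1.4 kcal/mol from its barrier at B3LYP-D3(BJ)/def2-SVP; that allowance is the span's longer side: a step can lie beyond the nearer end of the span and within the allowance; taken as it is, the barrier at B3LYP/def2-SVP misses that at B3LYP-D3(BJ)/def2-SVP by 4.0 kcal/mol; this step is one of the 121 steps counted.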